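`C1CC1[N+:1](=[CH2:3])[O-:5].COC[C:8]#[CH:7]>>COC[C:8]1=[CH:7][O:5][N:1](C2CC2)[CH2:3]1`

`C=CC[N+:1](=[CH2:3])[O-:5].COC[C:8]#[CH:7]>>C=CC[N:1]1[CH2:3][C:8](COC)=[CH:7][O:5]1`

Each of the two reactions drawn here, read from left to right, is a 1,3-dipolar cycloaddition of a nitrone to an alkyne.

The alkyne is the same in both reactions: C7 is its terminal carbon and bears a hydrogen, while C8 bears a methoxymethyl group. The reacting atoms of the nitrone are also the same: C3 is a methylene carbon doubly bonded to N1, and O5 is singly bonded to N1. N1 carries a formal positive charge and O5 a formal negative charge. In each reaction two bonds form, C3-C8 and O5-C7. C3-N1 drops to a single bond, and the triple bond C8-C7 drops to a double bond. The one group that is changed stands on N1, an atom that forms no new bond and lies next to both C3 and O5. In the cyclopropyl member, this group is a saturated three-membered carbon ring joined to N1 through one ring carbon. In the allyl member, it is a three-carbon chain joined to N1 through its methylene carbon, with a carbon-carbon double bond at its far end. Each product has a neutral five-membered ring, running N1, C3, C8, C7, O5 and back to N1, and it keeps the group of its member on N1 and the methoxymethyl group on C8.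

A barrier means, for both members, the height above the separated molecules; every barrier below is an electronic energy in the gas phase; two barriers that lie 1.0 kcal/mol or less apart count as too close to call; each structure is the one optimised at B3LYP-D3(BJ)/def2-SVP, whatever the level of its energy. At B3LYP/def2-SVP the calculation gives 15.2 kcal/mol for the cyclopropyl member and 13.4 kcal/mol for the allyl member; the gap is 1.8 kcal/mol, and the lower barrier is the allyl member's. The cyclopropyl member's barrier stands at 8.7 kcal/mol and the allyl member's at 5.4 kcal/mol at B3LYP-D3(BJ)/def2-SVP; between the two lies a gap of 3.3 kcal/mol, the allyl member being the lower. Going from B3LYP/def2-SVP to B3LYP-D3(BJ)/def2-SVP, the barrier of the cyclopropyl member moves by -6.5 kcal/mol, that of the allyl member by -8.0 kcal/mol; taken as the allyl member's barrier less the cyclopropyl member's, the gap is -1.8 kcal/mol at B3LYP/def2-SVP and -3.3 kcal/mol at B3LYP-D3(BJ)/def2-SVP, a move of 1.5 kcal/mol. Over 266 counted pairs, made of 274 reactions of this class, a barrier's move has a median size of 7.4 kcal/mol, a gap's move one of 0.6 kcal/mol, and eight of ten gaps move by no more than 1.1 kcal/mol; the order that is called at B3LYP/def2-SVP, in 181 pairs, stands at B3LYP-D3(BJ)/def2-SVP in 157, is turned round in 2 and is too close to call in 22; this pair is one of those counted. When a further pair of the class is taken up, carry the gap over from B3LYP/def2-SVP to B3LYP-D3(BJ)/def2-SVP unchanged and allow 1.1 kcal/mol, which covers eight cases of ten; a barrier by itself moves by 7.4 kcal/mol in the median, at least twice as far as a gap (0.6 kcal/mol); these numbers leave aside how near either level comes to the truth. This pair's gap moves by 1.5 kcal/mol, beyond the 1.1 kcal/mol that eight of ten keep; and the order stands: the lower barrier is the allyl member's at B3LYP/def2-SVP and at B3LYP-D3(BJ)/def2-SVP.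

How often such an estimate holds was counted on some computed cases of the class; for further cases it may hold less often.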